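Which bonds change in the step `c12c(ncnc2NCCO1)Nc1c[c:7]c(N(C(=O)Nc2cc(on2)C(C)(C)C)C[CH:5]=[CH2:4])c(C)n1>>c1(onc(NC(N2C[CH:5][CH2:4][c:7]3cc(Nc4ncnc5NCCOc54)nc(c23)C)=O)c1)C(C)(C)C`, what does the transition state look like, and how large is the barrier? C4-C7 forms, and C4-C5 becomes single; as drawn, nothing breaks. As drawn, the step is an attack of an aryl radical on an allyl group that closes a six-membered ring. In the reactant, C7 is a ring carbon with an open valence; in the product, the open valence stands on C5. C4 is the terminal methylene of the allyl group, and C5 is its inner carbon. A methylene links C5 to the nitrogen on the ring carbon next to C7. That nitrogen also carries the carbonyl group of a urea, whose second nitrogen bears an isoxazole ring with a tert-butyl group. The pyridine ring also bears a methyl group and an amino nitrogen that links it to a fused bicyclic group.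

What is the length of the drawn double bond in the reactant? The calculation yields C4-C5 of length 1.32 Å at the path's start. How far apart are C4 and C7 at the saddle, and how long is C4-C5 there? The optimised structure shows a C4-C7 length of 2.32 Å at the saddle and C4-C5 measuring 1.35 Å at the saddle. With the ring closed, the computation gives a C4-C7 length of 1.51 Å at the product end of the path and C4-C5 measuring 1.49 Å at the product end.

How high does the barrier lie, and where does the step finish? For the energies, numbers mean gas-phase free energy (low modes treated after Grimme, 1 atm and 298 K), measured from the minimum at the start of the path. Both geometries and energies were obtained with OrbMol v2 (a neural network potential). The closure comes out with a barrier that comes to 6.0 kcal/mol. The balance of the step is a -35.8 kcal/mol reaction energy between the path's two minima. One initial conformer stands behind the barrier. The potential aims to copy ωB97M-V/def2-TZVPD.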